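Bonds to make and break in `CC(C)O/[C:5]([CH:4]=[CH2:7])=[CH:6]/[CH:2]=[C:3]=O>>CC(C)O[C:5]1=[CH:4][CH2:7][C:3](=O)[CH:2]=[CH:6]1`, by label: C3-C7 has to form, nothing breaks outright, and the other five changes are changes of bond order along the chain. The step drawn here, read from left to right, is a six-electron ring closure of a dienylketene to a cyclohexa-2,4-dienone. The reactant is an open chain of six carbons, running C7, C4, C5, C6, C2, C3. C7 is a terminal methylene, double-bonded to C4, which bears one hydrogen. C4 is attached to C5, and C5 carries the isopropoxy group through its oxygen and has a double bond to C6. C6 bears one hydrogen and is singly bonded to C2. C2, also with one hydrogen, is double-bonded to C3. C3 is the ketene carbon: its two double bonds go to C2 and to the oxygen. As drawn, the C6-C5 double bond has C4 and C2 cis to each other and the isopropoxy oxygen trans to C2. C3-C7 forms between the two ends of the chain. C4-C7 drops to a single bond, and C5-C4 rises to a double bond. C6-C5 drops to a single bond, and C2-C6 rises to a double bond. C3-C2 drops to a single bond. The product is a six-membered ring closed by the new bond C3-C7, with C3 now a ketone carbon between C2 and the methylene C7, and the isopropoxy group still on C5. The geometries come from B3LYP-D3(BJ)/def2-SVP; the barriers, electronic energies in the gas phase, count from the reactant at its lowest located minimum. The barrier of this step: 13.1 kcal/mol at B3LYP-D3(BJ)/def2-SVP; 16.3 kcal/mol at ωB97M-V/def2-TZVP; the move, +3.2 kcal/mol. The class's own record, 66 steps computed alike: a median move of +2.7 kcal/mol, eight of ten from +2.2 kcal/mol to +3.2 kcal/mol: this step lies at the upper edge of that span. What to allow for on a next step of this class computed alike: 0.5 kcal/mol around the barrier at B3LYP-D3(BJ)/def2-SVP with the class's median added, as in eight of ten or more of these steps. This step's own sum, 15.8 kcal/mol, misses its barrier at ωB97M-V/def2-TZVP by 0.5 kcal/mol: within the allowance; without the median added the miss is 3.2 kcal/mol; this step is one of the 66 steps counted.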